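`F[B-:2](F)([CH2:7][CH:9]=[CH2:1])[N+:8](Cc1ccc(Cl)cc1)=[CH2:5]`

Boron B2 of the reactant `[CH2:1]=[CH:9][CH2:7][B-:2](F)(F)[N+:8](=[CH2:5])Cc1ccc(Cl)cc1` carries two fluorine atoms and an allyl group, attached through its methylene carbon C7, and it is bonded to N8. That nitrogen bears a para-chlorobenzyl group and is doubly bonded to C5, a methylene carbon with two hydrogens. Formal charges stand on the same pair of atoms: minus on B2, plus on N8. The allyl group continues from C7 to the methine carbon C9, which is doubly bonded to the terminal methylene carbon C1. The step as drawn is `F[B-:2](F)([CH2:7][CH:9]=[CH2:1])[N+:8](Cc1ccc(Cl)cc1)=[CH2:5]>>F[B:2](F)[N:8](Cc1ccc(Cl)cc1)[CH2:5][CH2:1][CH:9]=[CH2:7]`. As drawn, from left to right, this step is a transfer of the allyl group from boron to the imine carbon within the adduct of an allylborane with an imine, over a ring of six, giving an aminoborane. The path from C1 through C9, C7, B2 and N8 ends at C5, and at the saddle point these six atoms make up a ring in the chair form. The new bond C1-C5 forms between the allyl terminus and the imine carbon, and C7-B2 breaks. Within the allyl unit, C9-C7 rises to a double bond and C1-C9 drops to a single bond. N8-C5 also drops to a single bond. The product `[CH2:7]=[CH:9][CH2:1][CH2:5][N:8](Cc1ccc(Cl)cc1)[B:2](F)F` is neutral as drawn, with the formal charges gone from B2 and N8. B2 now bears the two fluorine atoms and N8 alone. C5 and C1 are adjacent methylene carbons, and C7 is now the terminal methylene of a vinyl end on C9. The two barriers told here count from the reactant at its lowest located minimum; in this class one molecule passes through the saddle point; all at B3LYP-D3(BJ)/def2-SVP, geometries and harmonic frequencies too, as an ideal gas at 298.15 K and 1 atm. A free energy of activation holds more than the electronic barrier: the changes in zero-point energy and thermal enthalpy, and the entropy change times minus the temperature. On this step a correction of +1.9 kcal/mol links the electronic barrier, 5.6 kcal/mol, to the barrier in free energy, 7.5 kcal/mol. Over 192 counted steps of the class: a median correction of +1.6 kcal/mol, +1.0 kcal/mol to +2.4 kcal/mol for four in five; this step's correction lies inside that range. With only the electronic barrier of a further step in hand: add 1.6 kcal/mol, keep 0.8 kcal/mol as margin; at least four of five counted steps lay inside. Here: 5.6 kcal/mol plus 1.6 kcal/mol makes 7.2 kcal/mol, against 7.5 kcal/mol computed: 0.3 kcal/mol apart, inside the margin.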